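Start with what sits where. The furan `Br[c:8]1[cH:5][cH:3]o[cH:6]1` has its bromine on C8, and C8 stands between C5 and C6. The two ring carbons next to the oxygen are C3 and C6. C6 is therefore right beside the bromine-bearing carbon, while C3 has C5, a ring carbon with a hydrogen, as its neighbour. The other molecule, `[CH2:9]=[C:1](Br)C(=O)OC`, has its carbon-carbon double bond between C1 and C9. C1 carries both a bromine and the ester group, and C9 is a bare methylene end.

Two new bonds must form, and the furan ends can meet the two alkene carbons in two ways. In the meta paths C3-C9 and C6-C1 form, which brings the carbon with the ester group onto the carbon beside C8. In the para paths C3-C1 and C6-C9 form. On every path C5-C8 rises to a double bond, while C1-C9, C3-C5 and C6-C8 drop to single bonds. Each way comes as endo and as exo, which gives four paths: endo meta to `COC(=O)[C@@]1(Br)C[C@H]2C=C(Br)[C@@H]1O2`, endo para to `COC(=O)[C@]1(Br)C[C@H]2O[C@@H]1C=C2Br`, exo para to `COC(=O)[C@]1(Br)C[C@@H]2O[C@H]1C=C2Br` and exo meta to `COC(=O)[C@]1(Br)C[C@H]2C=C(Br)[C@@H]1O2`.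

The forecaster reasoned that the ester group and the bromine on C1 would leave C9 as the more electrophilic end of the dienophile. It reasoned that the bromine on C8 would donate weakly through its lone pair and make C6 the more nucleophilic end of the furan. It argued that the meta paths would force C1 onto C6 right beside the bromine on C8. The forecaster expected that both para paths would lie below both meta paths. The forecaster judged that endo would lie below exo within each pair because the carbonyl of the ester could interact with the developing π system. It expected that exo meta would lie highest of all because the bromine on C1 would come close to the bromine on C8.

Unless something else is named, an energy here is an electronic energy at ωB97M-V/def2-TZVP on geometries from B3LYP-D3(BJ)/def2-SVP in the gas phase, and a barrier is counted from the separated molecules. The blind forecast that the barriers would rise in the order the endo para path, the exo para path, the endo meta path and the exo meta path holds as far as the calculation tells them apart: in rising order of the barrier in electronic energy above the separated molecules at ωB97M-V/def2-TZVP//B3LYP-D3(BJ)/def2-SVP in the gas phase: the endo para path, 16.4 kcal/mol, and the endo meta path, 17.1 kcal/mol, and the exo para path, 17.2 kcal/mol, about the same; the exo meta path, 18.9 kcal/mol.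

Now the transition states, where the reacting atoms form a ring of six atoms. By bond order is meant the Wiberg bond order in the IAO basis, at B3LYP-D3(BJ)/def2-SVP. The transition state is central in all four paths.

Start with endo meta, where C3 meets C9 and C6 meets C1. C3-C9 has covered 58% of the way to its product bond order at the transition state of the endo meta path, while C6-C1 has covered 28% of the way to its product bond order. On average the two forming bonds stand at 43% of their change in bond order, with a synchronicity of 0.65 at the transition state of the endo meta path.

Endo para pairs C6 with C9 and C3 with C1. C6-C9 has covered 59% of the way to its product bond order at the transition state of the endo para path, while C3-C1 has covered 25% of the way to its product bond order. On average the two forming bonds stand at 42% of their change in bond order, with a synchronicity of 0.59 at the transition state of the endo para path.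

Exo para has those same pairs. C6-C9 has covered 60% of the way to its product bond order at the transition state of the exo para path, while C3-C1 has covered 24% of the way to its product bond order. On average the two forming bonds stand at 42% of their change in bond order, with a synchronicity of 0.57 at the transition state of the exo para path.

Exo meta returns to the meta pairs. C3-C9 has covered 60% of the way to its product bond order at the transition state of the exo meta path, while C6-C1 has covered 25% of the way to its product bond order. On average the two forming bonds stand at 43% of their change in bond order, with a synchronicity of 0.60 at the transition state of the exo meta path.

Now the products. The adducts come next, with a reaction energy of -17.8 kcal/mol in electronic energy between the separate, relaxed molecules of the two sides at ωB97M-V/def2-TZVP//B3LYP-D3(BJ)/def2-SVP in the gas phase on the endo meta path. Beside it stands a reaction energy of -18.2 kcal/mol in electronic energy between the separate, relaxed molecules of the two sides at ωB97M-V/def2-TZVP//B3LYP-D3(BJ)/def2-SVP in the gas phase on the endo para path. Then comes a reaction energy of -18.0 kcal/mol in electronic energy between the separate, relaxed molecules of the two sides at ωB97M-V/def2-TZVP//B3LYP-D3(BJ)/def2-SVP in the gas phase on the exo para path. The set closes with a reaction energy of -17.0 kcal/mol in electronic energy between the separate, relaxed molecules of the two sides at ωB97M-V/def2-TZVP//B3LYP-D3(BJ)/def2-SVP in the gas phase on the exo meta path.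

Back at the barriers, the series spans a range of 2.5 kcal/mol between the lowest and the highest value of the barrier in electronic energy above the separated molecules at ωB97M-V/def2-TZVP//B3LYP-D3(BJ)/def2-SVP in the gas phase in the series. For the two endo paths, the barrier in electronic energy above the separated molecules at ωB97M-V/def2-TZVP//B3LYP-D3(BJ)/def2-SVP in the gas phase of the endo meta path and that of the endo para path lie 0.7 kcal/mol apart, which counts as about the same. The endo para path and the endo meta path lie too close to name a winner. Within the para pair, the barrier in electronic energy above the separated molecules at ωB97M-V/def2-TZVP//B3LYP-D3(BJ)/def2-SVP in the gas phase of the exo para path and that of the endo para path lie 0.8 kcal/mol apart, which counts as about the same.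

Which of the two new bonds has moved on at each transition state? At the transition state of the endo meta path, C3-C9 is further along than C6-C1, and C6-C9 is further along than C3-C1 at the transition state of the endo para path. C6-C9 is further along than C3-C1 at the transition state of the exo para path, and at the transition state of the exo meta path, C6-C1 is less advanced than C3-C9.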